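How far along its path does the saddle point of this step lie, and where does that place it among the steps of its class and against its reaction energy?

In `C[c:7]1[n:2][cH:3][cH:6][n:9][n:11]1.O=C(C(F)(F)F)[CH:5]=[CH2:4]>>C[C@:7]12[N:2]=[CH:3][C@H:6]([N:9]=[N:11]1)[C@H:5](C(=O)C(F)(F)F)[CH2:4]2` the groups at the reacting atoms can be read straight off the drawing. C7 carries a methyl group and stands in the ring between N2 and N11. C6 carries a single hydrogen and stands between C3 and N9. C5 carries a hydrogen and the carbonyl carbon of a ketone, and the other side of that carbonyl carbon is a trifluoromethyl group. C4 is the methylene end of the alkene and carries two hydrogens.

As drawn, from left to right, this step is a Diels-Alder reaction of an azine with an alkene.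

The azine `C[c:7]1[n:2][cH:3][cH:6][n:9][n:11]1` is a six-membered ring of three nitrogen atoms, N2, N9 and N11, and three carbon atoms, C3, C6 and C7. N9 and N11 are bonded to each other, and C7 and C6 stand opposite each other across the ring. The alkene `[CH2:4]=[CH:5]C(=O)C(F)(F)F` brings its two carbon atoms, C4 and C5, to these two ring positions. The methyl-bearing C7 meets the methylene end C4, and the hydrogen-bearing C6 meets C5, the carbon that holds the ketone. Two bonds form, C7-C4 and C6-C5, and no bond breaks as drawn. C4-C5 drops to a single bond. Inside the ring, C7-N11, C7-N2, N9-C6 and C3-C6 each drop to a single bond, while N11-N9 and N2-C3 each rise to a double bond.

The product `C[C@:7]12[CH2:4][C@@H:5](C(=O)C(F)(F)F)[C@H:6]([CH:3]=[N:2]1)[N:9]=[N:11]2` is a bicycle with C7 and C6 as its bridgeheads. Three bridges of two atoms each join them: N2 and C3, N11 and N9, C4 and C5. C7 keeps its methyl group and now has four single bonds, to the methyl carbon, N2, N11 and C4. C6 keeps its hydrogen and is bonded to C3, N9 and C5. The ketone with its trifluoromethyl group stays on C5, directly next to the bridgehead C6, and the drawing fixes the configuration at C7, C6 and C5.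

Energies are electronic, at B3LYP-D3(BJ)/def2-SVP in the gas phase, counted from the complex of the two partners; how far a bond has come means the share made of its change in Wiberg bond order between the path's two ends. 21.7 kcal/mol is the barrier, -5.7 kcal/mol the reaction energy. At the saddle point C7-C4 measures 2.03 Å (bond order 0.45) and C6-C5 measures 2.20 Å (bond order 0.35). On the mean the two forming bonds have come 43% of their way at the saddle point; the 210 steps of its class computed alike show a median of 42%, eight of ten between 39% and 44%: this step lies at the upper edge of that span, within a point of its end. Up to a reaction energy of -7.0 kcal/mol, their median, these steps make up the more downhill half, with saddle points at a median of 41%; the other half at 43%: in this class the bonds have come less far at the saddle points of the more downhill steps; this step is of the less downhill half. Over 87 classes computed alike the classes' saddle points lie at a median of 27% in the most downhill third of the classes, by their median reaction energies (-107.9 kcal/mol to -31.5 kcal/mol), of 39% in the middle third and of 51% in the third at the uphill end (-9.5 kcal/mol to +39.7 kcal/mol); this step's class, at -7.0 kcal/mol, stands in the last third; for related steps textbooks know this direction, the more downhill the earlier the saddle point, as the Hammond postulate. On a next step of this step's class allow for 3 points to either side of the class's median: eight of ten or more of its steps lie within that; less far the more downhill that next step is. With the geometries unchanged, a better level, ωB97M-V/def2-TZVP, gives this step a reaction energy of -11.5 kcal/mol. At ωB97M-V/def2-TZVP the median reaction energy for this step's class would be about -13 kcal/mol in place of -7.0 kcal/mol.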